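`C=[C:1](C[N:5]=[C:9](C)C)[OH:6]`

On C1 of the enol `C=[C:1](C[N:5]=[C:9](C)C)[OH:6]` sit the hydroxyl group, with O6, and a terminal methylene group joined by a double bond. A methylene link runs from C1 to N5, and N5 is double-bonded to C9, which bears two methyl groups. The step as drawn is `C=[C:1](C[N:5]=[C:9](C)C)[OH:6]>>C=[C:1]1C[N:5]1[C:9](C)(C)[OH:6]`.

A carbon-nitrogen bond forms, a carbon-oxygen bond forms, a carbon-oxygen bond breaks and a carbon-nitrogen double bond becomes a single bond: this pattern the step shares with the other members of its class, steps that start from one molecule, all from a public data set, all recomputed alike. Membership goes by the changing bonds and by which of them share an atom, not by what else the molecule bears; the largest member has 9 non-hydrogen atoms.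

Which bonds change between which atoms? C1-N5 forms, C9-O6 forms, C1-O6 breaks, and C9-N5 drops to a single bond. O6 stands in both carbon-oxygen bonds, and N5 stands in both carbon-nitrogen bonds.

Which atoms make up the ring at the saddle point? The reacting atoms C1, N5, C9 and O6 form a ring of four atoms there.

What is new in the product `C=[C:1]1C[N:5]1[C:9](C)(C)[OH:6]`? It holds a three-membered ring of C1, N5 and the methylene carbon between them. C1 now bears its two ring bonds and the terminal methylene group. N5 now bears three single bonds, two in the ring and one to C9. C9 now bears N5, the hydroxyl group and its two methyl groups.

Barriers from the minimum at the reactant end of the path, in electronic energy, in the gas phase, on geometries optimised at B3LYP-D3(BJ)/def2-SVP.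

-2.5 kcal/mol: by so much this step's barrier moves from B3LYP-D3(BJ)/def2-SVP, 90.7 kcal/mol, to ωB97M-V/def2-TZVP, 88.2 kcal/mol. Among the 74 steps of its class computed alike the median move is +0.9 kcal/mol; between -3.3 kcal/mol and +3.1 kcal/mol lie eight of ten: this step lies inside that span. A median move of +0.9 kcal/mol is less than the scatter around it: the allowance counts for more than the median; take the barrier at B3LYP-D3(BJ)/def2-SVP of a next step computed alike and add the median of its class; the barrier at ωB97M-V/def2-TZVP should lie within 4.2 kcal/mol of that: in the class itself that held for eight of ten or more of the steps. This step's own barriers, 90.7 kcal/mol at B3LYP-D3(BJ)/def2-SVP and 88.2 kcal/mol at ωB97M-V/def2-TZVP, differ by 2.5 kcal/mol; adding the median gives 91.6 kcal/mol and leaves 3.4 kcal/mol: within the allowance; for this one step adding the median widens the miss. This step belongs to the 74 steps counted.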